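Which groups sit at the reacting atoms of `c1cc([C:5]2=[CH:3][C@H:6]([B:7]3OCCO3)[CH:4]=[CH:9]2)co1>>c1cc([C:5]2=[CH:9][C@@H:4]([B:7]3OCCO3)[CH:6]=[CH:3]2)co1`? C6 carries B7 and one hydrogen, and B7 is the boron of an ester ring, bound to two oxygens. C4, next to C6 in the carbon ring, carries a hydrogen. The furyl group stands on C5, a ring carbon joined to C3 and C9. C3 is the other neighbour of C6, and C9 the other neighbour of C4.

Which bonds change as drawn? B7-C6 breaks and B7-C4 forms. C6-C3 rises to a double bond, and C9-C5 rises to a double bond. C4-C9 drops to a single bond, and C5-C3 drops to a single bond.

As drawn, from left to right, this step is a [1,5]-sigmatropic shift of a boryl group around a cyclopentadiene ring.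

The two sides of this step are mirror images of one molecule, which a drawing without stereo marks does not show: the step is degenerate.

How high should this climb be from the structures alone? The forecaster pictured boron bridging C6 and C4 in the transition state. It reasoned that the empty p orbital on boron would interact with the developing pi system and ease the shift. The forecaster argued that the two oxygen lone pairs would partly fill that orbital and temper the effect. The forecaster assumed that the furyl group on C5 would exert little electronic influence.

What should separate the two ends? The forecaster reasoned that the saturated carbon would lie two bonds from C5 on either side. It concluded that the two structures should be essentially equal in energy.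

What height does the saddle point have? What follows is electronic energy at ωB97M-V/def2-TZVP on geometries from B3LYP-D3(BJ)/def2-SVP in the gas phase, with each barrier counted from the reactant at its lowest located minimum, wherever nothing else is named. The calculation finds a 14.5 kcal/mol barrier in electronic energy above the reactant at its lowest located minimum at ωB97M-V/def2-TZVP//B3LYP-D3(BJ)/def2-SVP in the gas phase. The blind forecast of 16.0 kcal/mol for the barrier in electronic energy above the reactant at its lowest located minimum at ωB97M-V/def2-TZVP//B3LYP-D3(BJ)/def2-SVP in the gas phase came out 1.5 kcal/mol too high, which counts as a hit.

What do the vibrations of the molecule contribute? The next figure is a 13.7 kcal/mol barrier in electronic energy with zero-point energy above the reactant at its lowest located minimum at ωB97M-V/def2-TZVP//B3LYP-D3(BJ)/def2-SVP in the gas phase. And once thermal terms enter? The climb then stands as a 13.3 kcal/mol barrier in enthalpy above the reactant at its lowest located minimum at ωB97M-V/def2-TZVP//B3LYP-D3(BJ)/def2-SVP in the gas phase.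

What remains is the quantity that governs a rate. The free energy of activation is the difference in Gibbs energy between the transition state and the reactant, the quantity on which a rate constant depends. Its first form here is a 15.0 kcal/mol barrier in free energy (harmonic, 1 atm) above the reactant at its lowest located minimum at ωB97M-V/def2-TZVP//B3LYP-D3(BJ)/def2-SVP in the gas phase. A change of standard state gives a 15.0 kcal/mol barrier in free energy (harmonic, 1 M) above the reactant at its lowest located minimum at ωB97M-V/def2-TZVP//B3LYP-D3(BJ)/def2-SVP in the gas phase. A separate treatment of the soft vibrations gives a 14.4 kcal/mol barrier in free energy (low modes after Grimme, 1 atm) above the reactant at its lowest located minimum at ωB97M-V/def2-TZVP//B3LYP-D3(BJ)/def2-SVP in the gas phase. Its counterpart at the other standard state is a 14.4 kcal/mol barrier in free energy (low modes after Grimme, 1 M) above the reactant at its lowest located minimum at ωB97M-V/def2-TZVP//B3LYP-D3(BJ)/def2-SVP in the gas phase.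

Where does the step lead? The path ends on a reaction energy that comes to 0.8 kcal/mol in electronic energy between the minima at the two ends of the path at ωB97M-V/def2-TZVP//B3LYP-D3(BJ)/def2-SVP in the gas phase. The step also has a reaction energy that comes to 0.9 kcal/mol in electronic energy between the minima at the two ends of the path at B3LYP-D3(BJ)/def2-SVP in the gas phase. It shows, finally, a reaction energy that comes to 0.0 kcal/mol in electronic energy between the reactant and the product, each at its lowest located minimum at ωB97M-V/def2-TZVP//B3LYP-D3(BJ)/def2-SVP in the gas phase. The blind forecast of 0.0 kcal/mol for the reaction energy in electronic energy between the reactant and the product, each at its lowest located minimum at ωB97M-V/def2-TZVP//B3LYP-D3(BJ)/def2-SVP in the gas phase came out exactly right, which counts as a hit.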